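Which bonds change when this ruthenium dihydride meets this ketone, `Cc1sc(Nc2cc(Cl)cc(Cl)c2)nc1[C:1](C)=[O:3].[RuH2:6]<-1<-2(<-[C-]#[O+])<-[NH:4](CC[P]1(C(C)C)C(C)C)CC[P]2(C(C)C)C(C)C>>Cc1sc(Nc2cc(Cl)cc(Cl)c2)nc1[C@@H:1](C)[O-:3].[RuH+:6]<-1<-2(<-[C-]#[O+])<-[NH:4](CC[P]2(C(C)C)C(C)C)CC[P]1(C(C)C)C(C)C`? In the drawing C1-H6 forms while Ru6-H6 breaks. In kind, the step is a hydride transfer from ruthenium to a carbonyl carbon, which gives an ion pair. In the starting complex Ru6 carries carbon monoxide and an amine pincer with two diisopropylphosphino arms. Ru6 also carries a second hydride besides H6, and N4 is the amine nitrogen of that pincer, bonded to Ru6 and carrying H4. The neural network potential OrbMol v2 produced energies and structures. On the other partner, the ketone carbon C1 holds O3, a methyl group and a ring of carbon, sulfur and nitrogen, with a dichlorophenylamino group at the far end of that ring. The two drawn molecules make up a single complex at the start.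

The forecaster saw the structures, the type of step, the method and a remark on the start, and no number. The forecaster reasoned that the hydrides stood opposite each other and weakened each other's bonds, leaving H6 long and very hydridic at the start. It judged the ketone activated by the ring on C1, which it took to be electron-poor (probably a mistake, as an aminothiazole is usually electron-rich), and it expected H4 to hold O3 by a hydrogen bond that strengthened as charge built. It pictured an outer-sphere transfer with little reorganisation and therefore expected a low barrier. It weighed the cost of parting charges in the gas phase against the tight hold of the alkoxide on the cationic metal fragment, and against a new carbon-hydrogen bond gained for a weak metal-hydride bond lost, and it judged the step roughly thermoneutral, perhaps slightly downhill. From that it reasoned that the saddle point came somewhat early, with C1-H6 still long and Ru6-H6 stretched only modestly.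

Now turn to what the calculation found, energies first and geometry after. OrbMol v2 aims to copy ωB97M-V/def2-TZVPD, and a small network taught at that level on similar steps corrected its electronic energies. Zero-point energy is missing from the electronic energies, while a hydrogen moves in this step. Values are gas-phase electronic energy, measured from the starting form. The step needs a climb of 7.8 kcal/mol to the saddle point. The start is one located arrangement of the partners, in one conformer, which need not be the lowest. Set the forecast beside that figure: on the barrier the forecaster named 8.0 kcal/mol, which is 0.2 kcal/mol too high. Next comes the overall energy of the step. The end lies 1.8 kcal/mol above the start, which leaves a return barrier of 6.0 kcal/mol. The forecast on this point went as follows: the forecast of -2.0 kcal/mol for the end minus the start proved 3.8 kcal/mol too low.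

For the geometry, no bond lengths are given for the start and the end, as too few were checked. The saddle point is the one place to look, then. Begin with the hydrogen in transit. At the transition state C1-H6 reads 1.64 Å, and for C1-H6 at the saddle the forecast came to 1.65 Å, 0.01 Å too long. Ru6-H6 is 1.76 Å in the transition state, and on Ru6-H6 in the transition state the forecaster named 1.86 Å, which is 0.10 Å too long. The atoms around it complete the picture. The angle Ru6-H6-C1 is 145° in the transition state, and O3-C1 measures 1.26 Å at the saddle. Ru6-N4 comes to 2.18 Å in the transition structure. Watch the amine proton as well, the partner of O3 in this step. N4-H4 is 1.03 Å at the saddle point, and O3···H4 is 1.80 Å at the transition state. The angle N4-H4-O3 is 161° in the transition state. H4 stays on N4, and at the end it holds O3 in an ion pair, and its own move was not followed. One last detail concerns H6 itself. It is not drawn, but at the end H6 is still held by Ru6 as well. Just this one step of the cycle was calculated.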